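The methoxy member: `CC(=O)/[CH:8]=[N+:6](\C)[CH2-:3].CO[CH:2]=[CH2:4]>>CO[C@@H:2]1[C@H:8](C(C)=O)[N:6](C)[CH2:3][CH2:4]1`. The methylseleno member: `CC(=O)/[CH:8]=[N+:6](\C)[CH2-:3].C[Se][CH:2]=[CH2:4]>>C[Se][C@H:2]1[C@@H:8](C(C)=O)[N:6](C)[CH2:3][CH2:4]1`. One class holds both reactions shown: taken from left to right as drawn, either one is a 1,3-dipolar cycloaddition of an azomethine ylide to an alkene.

One change separates the two: the methoxy group on C2 of the methoxy member is a methylseleno group in the methylseleno member. On the left-hand side each member has two molecules. One is the azomethine ylide, alike in both: a negatively charged methylene carbon C3 on a positively charged N6, which bears a methyl group and is double-bonded to C8, and C8 carries an acetyl group. The other is the alkene, C2 double-bonded to C4, with the varied group on C2 and two hydrogens on C4. On the right-hand side each member has one neutral molecule, a five-membered ring of C2, C8, N6, C3 and C4. What the right-hand side has and the left-hand side has not is the same for both members: two new bonds, C8-C2 and C3-C4. C2-C4 drops to a single bond, and the double bond between C8 and N6 is drawn single on the right. The formal charges on C3 and N6 are gone. The varied group sits directly on C2, an atom whose bonds change, on both sides: bound through oxygen in the methoxy member and through selenium in the methylseleno member.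

Two reaction energies within 1.0 kcal/mol of each other are too close to call; otherwise the more negative one is named as the lower; the four numbers rest on the structures optimised at B3LYP-D3(BJ)/def2-SVP, on which the harmonic frequencies are computed at the same level; the reaction energies compared come from the single level B3LYP-D3(BJ)/def2-SVP, for the gas phase; either member's reaction energy is a difference between the separate, relaxed molecules of the two sides: right-hand side less left-hand side; free energy is meant at 298.15 K, with each molecule as an ideal gas at 1 atm; where two molecules become one, the free motion of two is traded for vibration in one, and the entropy so lost puts the reaction energy in free energy above the electronic one. The reaction energies in electronic energy are -50.8 kcal/mol (the methoxy member) and -53.9 kcal/mol (the methylseleno member): the methylseleno member is lower in reaction energy by 3.1 kcal/mol. For the reaction energy in free energy the calculation returns -33.2 kcal/mol for the methoxy member and -35.3 kcal/mol for the methylseleno member, so that the methylseleno member lies 2.1 kcal/mol lower. On paper, the methylseleno member's reaction forwards and the methoxy member's backwards add up to an exchange, whose energy is the methylseleno member's reaction energy less the methoxy member's. The shifts from electronic energy to free energy are +17.6 kcal/mol (the methoxy member) and +18.6 kcal/mol (the methylseleno member); the difference reads -3.1 kcal/mol in electronic energy and -2.1 kcal/mol in free energy and so changes by 1.0 kcal/mol. The count for this class covers 381 pairs built from 354 reactions: a pair's difference changes by a median of 0.5 kcal/mol, against 18.6 kcal/mol for a reaction energy alone, both as sizes; in eight pairs out of ten the change is 1.0 kcal/mol or less; a lower member is named in electronic energy in 298 pairs; in free energy that member stays lower in 278, gives way in none, and the call is too close in 20; this pair was itself counted. If a further pair from the class is to be judged, the difference in free energy can be put equal to the one in electronic energy, a rule that is off by 1.0 kcal/mol or less eight times out of ten; in 278 of the 298 ranked pairs the lower member stays the same; one reaction energy alone shifts by 18.6 kcal/mol in the median, at least double the 0.5 kcal/mol of a difference; agreement between the two settings is counted; the accuracy of the harmonic treatment is a separate matter. Held against that rule, this pair's difference changes by 1.0 kcal/mol, within the rule's 1.0 kcal/mol; the ranking is the same both times: the methylseleno member lies lower in electronic energy and in free energy.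

How often such an estimate holds was counted on some computed cases of the class; for further cases it may hold less often.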